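The question is how the step `C[C:2]#[N+:9][CH2-:8].CCN(C)[C:6]#[N:3]>>CCN(C)[C:6]1=[N:3][CH2:8][N:9]=[C:2]1C` runs along its path, from the two partners to the ring.

In `C[C:2]#[N+:9][CH2-:8]` the methylene end C8 carries the formal negative charge and is bonded to N9, which carries the formal positive charge. N9 is joined by a triple bond to C2, and C2 bears a methyl group. In `CCN(C)[C:6]#[N:3]` C6 is the carbon of the cyano group; it is bonded to an amine nitrogen with a methyl group and an ethyl group on it, and N3 is the terminal nitrogen of the cyano group. The product as drawn holds a five-membered ring. Read round in order, its members are C6, N3, C8, N9 and C2. The methyl group stays on C2 and the amine nitrogen stays on C6. Two new bonds form in the drawing: C2-C6 joins the two carbons that bear the substituents, and C8-N3 joins the methylene end to the terminal nitrogen. C6-N3 and C2-N9 are each drawn as a triple bond in the partners and as a double bond in the ring.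

As drawn, from left to right, this step is a 1,3-dipolar cycloaddition of a nitrile ylide to a nitrile.

Barriers are counted from the complex of the two partners; unless something else is named they are given in electronic energy, in the gas phase, at B3LYP-D3(BJ)/def2-SVP. Bond orders are Wiberg bond orders in the IAO basis and charges are IAO charges.

The pairs to watch along the path are C2 with C6 and C8 with N3, and in the calculation at 1% of the stretch of the path in which the bonds change the electronic energy at B3LYP-D3(BJ)/def2-SVP in the gas phase is 8.3 kcal/mol above the complex of the two partners, with C2-C6 at 2.74 Å (bond order 0.06), C8-N3 at 2.70 Å (0.05).

Where does the transition state lie? The transition state comes at 34% of the stretch of the path in which the bonds change.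

How far have the bond changes come at that point? Judged by how far the bond changes have come at the transition state, 21% on average (under 40% early, over 60% late), the transition state is early; the per cent of the stretch says where it lies on the way, which is another measure.

And how high does the path climb there? The computed climb comes out as a barrier of 12.6 kcal/mol in electronic energy above the complex of the two partners at B3LYP-D3(BJ)/def2-SVP in the gas phase. Beside it stands a barrier of 12.7 kcal/mol in electronic energy above the complex of the two partners at ωB97M-V/def2-TZVP//B3LYP-D3(BJ)/def2-SVP in the gas phase.

The path has a single stage.

C2-C6 and C8-N3 are again the bonds to read in the computed path: at 97% of the stretch of the path in which the bonds change the electronic energy at B3LYP-D3(BJ)/def2-SVP in the gas phase is 46.9 kcal/mol below the complex of the two partners, with C2-C6 at 1.70 Å (bond order 0.91), C8-N3 at 1.46 Å (1.01).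

The point at 97% of that stretch is not the path's end: its energy stands 15.0 kcal/mol above the minimum at the product end of the path. The step has a reaction energy in electronic energy between the minima at the two ends of the path at B3LYP-D3(BJ)/def2-SVP in the gas phase that comes to -61.9 kcal/mol.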